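`CC(C)(C)[C:9]1=[CH:7][CH2:8]O[CH2:6]1`

The tert-butyl group sits on C9, and C9 is joined by the ring double bond to C7. I count the ring: C9, C7, C8, the oxygen, C6. Five atoms. C8 and C6 both stand next to the oxygen, and each is a methylene carbon. C8 carries H8 and C6 carries H6. Those are the two hydrogens that leave. The reactant `CC(C)(C)[C:9]1=[CH:7][CH2:8]O[CH2:6]1` gives `CC(C)(C)c1ccoc1` and `[H][H]`.

As drawn, from left to right, this step is a loss of dihydrogen from a five-membered ring (a 1,4-elimination across the ring).

Now I write down the changes one at a time. H8-C8 breaks. C6-H6 breaks. H8-H6 forms. C8-C7 rises to a double bond. C9-C6 rises to a double bond. C7-C9 drops to a single bond. That makes one bond formed, two broken and three ring bonds changing order.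

I can read none of the energy off the drawing. I take the saddle point and the minima on both sides as optimised at B3LYP-D3(BJ)/def2-SVP. Every other level here is a single point on those geometries. So I have two open questions. How high is the saddle point at each level? And what separates the two sides at each level?

What follows is electronic energy at B3LYP-D3(BJ)/def2-SVP in the gas phase wherever nothing else is named, with each barrier counted from the reactant at its lowest located minimum.

I start at the level of the geometries. The calculation gives this step a barrier of 51.1 kcal/mol in electronic energy above the reactant at its lowest located minimum at B3LYP-D3(BJ)/def2-SVP in the gas phase. For the two sides I have a reaction energy in electronic energy between the separate, relaxed molecules of the two sides at B3LYP-D3(BJ)/def2-SVP in the gas phase that comes to 13.1 kcal/mol.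

Next I change the basis set and keep the rest. What comes out? On those geometries I get a barrier of 54.3 kcal/mol in electronic energy above the reactant at its lowest located minimum at B3LYP-D3(BJ)/6-31G(d)//B3LYP-D3(BJ)/def2-SVP in the gas phase. Its value for the two sides is a reaction energy in electronic energy between the separate, relaxed molecules of the two sides at B3LYP-D3(BJ)/6-31G(d)//B3LYP-D3(BJ)/def2-SVP in the gas phase that comes to 14.6 kcal/mol. Set against B3LYP-D3(BJ)/def2-SVP, B3LYP-D3(BJ)/6-31G(d)//B3LYP-D3(BJ)/def2-SVP raises the barrier, counted from the reactant at its lowest located minimum, by 3.2 kcal/mol, both in electronic energy in the gas phase.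

Now I keep that basis set and take the dispersion term out of the level. What then? On the same geometries I get a barrier of 55.6 kcal/mol in electronic energy above the reactant at its lowest located minimum at B3LYP/6-31G(d)//B3LYP-D3(BJ)/def2-SVP in the gas phase. The two sides come with a reaction energy in electronic energy between the separate, relaxed molecules of the two sides at B3LYP/6-31G(d)//B3LYP-D3(BJ)/def2-SVP in the gas phase that comes to 13.0 kcal/mol. Set against B3LYP-D3(BJ)/def2-SVP, B3LYP/6-31G(d)//B3LYP-D3(BJ)/def2-SVP raises the barrier, counted from the reactant at its lowest located minimum, by 4.5 kcal/mol, both in electronic energy in the gas phase.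

Last comes a level that differs in both functional and basis set. How high is the saddle point there? I read off a barrier of 55.4 kcal/mol in electronic energy above the reactant at its lowest located minimum at ωB97X-D/def2-TZVP//B3LYP-D3(BJ)/def2-SVP in the gas phase. For the two sides the calculation has a reaction energy in electronic energy between the separate, relaxed molecules of the two sides at ωB97X-D/def2-TZVP//B3LYP-D3(BJ)/def2-SVP in the gas phase that comes to 15.3 kcal/mol. Set against B3LYP-D3(BJ)/def2-SVP, ωB97X-D/def2-TZVP//B3LYP-D3(BJ)/def2-SVP raises the barrier, counted from the reactant at its lowest located minimum, by 4.3 kcal/mol, both in electronic energy in the gas phase.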